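`C[C:4](C)=[N+:1]=[N-:7].CC(=O)[C:6](C)=[CH2:2]`

Two bonds have to be made: C4-C6 forms and N7-C2 forms. No bond is broken outright, and the reacting atoms are C4, N1, N7, C2 and C6.

The two partners are `C[C:4](C)=[N+:1]=[N-:7]` and `CC(=O)[C:6](C)=[CH2:2]`. In the diazo compound, C4 carries two methyl groups and is doubly bonded to N1, which bears the formal positive charge; N7 is the terminal nitrogen with the formal negative charge. In the enone, C2 is the methylene end of the double bond, and C6 carries a methyl group and the acetyl group.

The product is `CC(=O)[C@:6]1(C)[C:4](C)(C)[N:1]=[N:7][CH2:2]1`. It holds a ring of five atoms, in which N1 and N7 are joined by a double bond. C4-N1 drops to a single bond. C6-C2 drops to a single bond. C6 ends up bound to four different carbon neighbours, among them C4 with its two methyl groups.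

In the calculation the reacting atoms form a ring of five atoms at the saddle point, with the enone's carbonyl group s-trans to the C6-C2 double bond. What remains open can be put as questions. Does the path pass through one stage or through several? Where on it does the transition state lie? How long are the two new bonds there, and how high is the barrier?

On the course of the path, the path runs in one stage.

Before anything is said about how far a bond has come, a convention is needed: bond orders are Wiberg bond orders in the IAO basis. Energies need one as well: barriers are counted from the complex of the two partners; unless something else is named they are given in electronic energy, in the gas phase, at B3LYP-D3(BJ)/def2-SVP.

Where does the saddle point stand? The transition state lies at 48% of the stretch of the path in which the bonds change. As for its character, judged by how far the bond changes have come, the transition state is early.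

What is there to look at in the molecule at the top? The two contacts that are to become ring bonds, each with its length and its bond order. 48% into the stretch of the path in which the bonds change, the electronic energy at B3LYP-D3(BJ)/def2-SVP in the gas phase stands at 15.8 kcal/mol above the complex of the two partners; C4-C6 is 2.38 Å long (bond order 0.30), N7-C2 is 2.05 Å long (0.43).

How high, then, is the climb? At the level of the geometry the calculation gives a barrier of 15.8 kcal/mol in electronic energy above the complex of the two partners at B3LYP-D3(BJ)/def2-SVP in the gas phase. A second level on the same geometry yields a barrier of 17.1 kcal/mol in electronic energy above the complex of the two partners at ωB97M-V/def2-TZVP//B3LYP-D3(BJ)/def2-SVP in the gas phase.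

At which place on the path does each new bond reach its midpoint? For the carbon-carbon contact, C4-C6 is half changed at 61% of the stretch of the path in which the bonds change. For the nitrogen-carbon contact, N7-C2 is half changed at 52% of that stretch.

What is left to look at is the product end of the stretch, where the same two distances and bond orders can be read against the ring as drawn, and where the energy tells on which side of the starting complex the system stands. 98% into the stretch of the path in which the bonds change, the electronic energy at B3LYP-D3(BJ)/def2-SVP in the gas phase stands at 12.3 kcal/mol below the complex of the two partners; C4-C6 is 1.77 Å long (bond order 0.83), N7-C2 is 1.51 Å long (0.97).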